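Study notes, nitrone pair. Both reactions use the same dipole, `C1C[N+:8]([O-:9])=[CH:6]C1`, with C6 and O9 as its ends and N8 between them. The methoxy member is drawn as `C1C[N+:8]([O-:9])=[CH:6]C1.CO/[CH:1]=[CH:3]/C>>CO[C@H:1]1[C@@H:6]2CCC[N:8]2[O:9][C@@H:3]1C` and the hydroxymethyl member as `C1C[N+:8]([O-:9])=[CH:6]C1.C/[CH:3]=[CH:1]/CO>>C[C@H:3]1[O:9][N:8]2CCC[C@H:6]2[C@@H:1]1CO`. In each, C3 carries a methyl group, and the two bonds that form are C6-C1 and O9-C3. The one change sits on C1, an atom that gains a bond. The methoxy group puts an oxygen directly on C1, while the hydroxymethyl group puts a carbon there, with the hydroxyl oxygen on that carbon.

The forecaster reasoned that the methoxy alkene would hold its electron density on the carbon remote from oxygen, here C3. It expected the electrophilic nitrone carbon C6 to prefer C3, with O9 going to C1. The pairing as drawn was thought to be mismatched. That mismatch should work against bond formation in the methoxy member. The hydroxymethyl group was expected to behave as an alkyl group with little polarization of the double bond. The forecaster reasoned that its hydroxyl could reach O9 and organize the transition state. The forecaster expected the hydroxymethyl member to have the lower barrier, and it guessed a definite size for the gap. The forecaster judged the mismatch to be the main cause.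

The level is ωB97M-V/def2-TZVP//B3LYP-D3(BJ)/def2-SVP in the gas phase, the energies are given in electronic energy and a barrier is counted from the separated molecules, unless something else is named. The members are compared by their endo transition states, and the exo ones are left out. Endo and exo go by the alkene's methyl group here, and not by the group that is varied. On the order of the two barriers, the blind forecast that the hydroxymethyl member would have the lower barrier holds: the barrier in electronic energy above the separated molecules at ωB97M-V/def2-TZVP//B3LYP-D3(BJ)/def2-SVP in the gas phase for the methoxy member, 19.7 kcal/mol, is higher than that for the hydroxymethyl member, 14.2 kcal/mol. The blind forecast of 3.0 kcal/mol for the gap by which the hydroxymethyl member would lie below the other, both barriers taken in electronic energy above the separated molecules at ωB97M-V/def2-TZVP//B3LYP-D3(BJ)/def2-SVP in the gas phase, came out 2.5 kcal/mol too small. Between the two members, the barrier in electronic energy above the separated molecules at ωB97M-V/def2-TZVP//B3LYP-D3(BJ)/def2-SVP in the gas phase of the hydroxymethyl member lies 5.5 kcal/mol below that of the methoxy member.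

Now the transition states. The bond orders are of Wiberg's kind, in the IAO basis, at B3LYP-D3(BJ)/def2-SVP. Start at C1, the atom that carries the change, with the bond C6-C1. C6-C1 has made 47% of its change in bond order at the transition state of the methoxy member, and C6-C1 has made 42% of its change in bond order at the transition state of the hydroxymethyl member. Then O9-C3, the bond at the methyl end of the alkene. At the transition state of the hydroxymethyl member, C6-C1 and O9-C3 are about equally far along. The two members are about the same in the mean share of their change in bond order that the two forming bonds have made, the share of its change in bond order that O9-C3 has made and the synchronicity, all at the transition state. As for the position along the path, the transition state is central in both members.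

At the product end, the reaction energy in electronic energy between the separate, relaxed molecules of the two sides at ωB97M-V/def2-TZVP//B3LYP-D3(BJ)/def2-SVP in the gas phase for the methoxy member, -30.7 kcal/mol, is higher than that for the hydroxymethyl member, -36.5 kcal/mol. One last look at the barriers, this time from the geometry calculations: the barrier in electronic energy above the separated molecules at B3LYP-D3(BJ)/def2-SVP in the gas phase for the hydroxymethyl member, 8.7 kcal/mol, is lower than that for the methoxy member, 14.7 kcal/mol.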